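Start with what is drawn. In `Cl[C:5]#[N+:1][N-:4]c1ccccc1` the chain of reacting atoms runs C5, N1, N4. C5 carries the chlorine and is joined to N1 by a triple bond. N4 carries the phenyl ring and is joined to N1 by a single bond. N1 stands between them with a formal plus charge and no group of its own, while N4 has the formal minus charge. In `C[Se][CH:7]=[CH2:2]` the double bond runs between C7 and C2. C7 carries the methylseleno group and one hydrogen, and C2 is a plain methylene end with two hydrogens.

Each end of the chain must pick up one alkene carbon, and there are two ways to line them up. Both ways give a five-membered ring with the chlorine on C5 and the phenyl ring on N4. They differ in where the methylseleno group ends up. On the substituted carbon at carbon path, `Cl[C:5]#[N+:1][N-:4]c1ccccc1.C[Se][CH:7]=[CH2:2]>>C[Se][C@@H:7]1[C:5](Cl)=[N:1][N:4](c2ccccc2)[CH2:2]1`, C5-C7 and N4-C2 form, and the selenium-bearing carbon ends up bonded to the chlorine-bearing carbon. On the substituted carbon at nitrogen path, `Cl[C:5]#[N+:1][N-:4]c1ccccc1.C[Se][CH:7]=[CH2:2]>>C[Se][C@H:7]1[N:4](c2ccccc2)[N:1]=[C:5](Cl)[CH2:2]1`, C5-C2 and N4-C7 form, and the selenium-bearing carbon ends up bonded to the phenyl-bearing nitrogen. On either path the C7-C2 double bond drops to a single bond, and the C5-N1 triple bond drops to a double bond.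

What would a chemist make of this fork from the drawings alone? The forecaster reasoned that the methylseleno group would raise the filled orbital of the alkene and put its larger lobe on C2. It reasoned that the chlorine would lower the empty orbital of the other partner and put the larger lobe there on C5. The forecaster expected that the best match would pair C5 with C2, and that N4 would be left to bond to C7. The forecaster expected that the substituted carbon at nitrogen path would have the lower barrier. It also guessed how wide the gap between the two barriers would be.

Energies enter at this point, and barriers are counted from the separated molecules; unless something else is named they are given in electronic energy, in the gas phase, at ωB97M-V/def2-TZVP//B3LYP-D3(BJ)/def2-SVP. The two barriers come first. The blind forecast that the substituted carbon at nitrogen path would have the lower barrier holds: the barrier in electronic energy above the separated molecules at ωB97M-V/def2-TZVP//B3LYP-D3(BJ)/def2-SVP in the gas phase on the substituted carbon at nitrogen path, 2.1 kcal/mol, is lower than that on the substituted carbon at carbon path, 4.3 kcal/mol. The blind forecast of 2.5 kcal/mol for the gap by which the substituted carbon at nitrogen path would lie below the other, both barriers taken in electronic energy above the separated molecules at ωB97M-V/def2-TZVP//B3LYP-D3(BJ)/def2-SVP in the gas phase, came out 0.3 kcal/mol too large, which counts as a hit.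

Now follow each path to its saddle point. Where C7 goes to C5 and C2 goes to N4, the reacting atoms form a ring of five atoms, and the optimised structure has C5-C7 at 2.33 Å and N4-C2 at 2.49 Å at the transition state of the substituted carbon at carbon path. Where C7 goes to N4 and C2 goes to C5, the optimised structure has C5-C2 at 2.37 Å and N4-C7 at 2.73 Å at the transition state of the substituted carbon at nitrogen path.

Setting the two paths next to each other, the substituted carbon at nitrogen path is favoured over the substituted carbon at carbon path, of the paths computed. In numbers, the barrier in electronic energy above the separated molecules at ωB97M-V/def2-TZVP//B3LYP-D3(BJ)/def2-SVP in the gas phase of the substituted carbon at carbon path lies 2.2 kcal/mol above that of the substituted carbon at nitrogen path.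

What sets the two transition states apart? Bond orders are Wiberg bond orders in the IAO basis, at B3LYP-D3(BJ)/def2-SVP. These orders let a chemist ask how far the new bonds have come, and the mean share of their change in bond order that the two forming bonds have made at the transition state of the substituted carbon at nitrogen path, 16%, and that at the transition state of the substituted carbon at carbon path, 20%, are about the same. The transition state is early in both paths. The balance between the two forming bonds is the next thing to check, and the synchronicity at the transition state of the substituted carbon at nitrogen path, 0.68, is smaller than that at the transition state of the substituted carbon at carbon path, 0.90.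

The two ring products come next. The reaction energy in electronic energy between the separate, relaxed molecules of the two sides at ωB97M-V/def2-TZVP//B3LYP-D3(BJ)/def2-SVP in the gas phase on the substituted carbon at nitrogen path, -77.4 kcal/mol, and that on the substituted carbon at carbon path, -77.0 kcal/mol, are about the same.

One more pair of barriers can stand beside the first. The barrier in electronic energy above the separated molecules at B3LYP-D3(BJ)/def2-SVP in the gas phase on the substituted carbon at nitrogen path, -3.2 kcal/mol, is lower than that on the substituted carbon at carbon path, 0.0 kcal/mol.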